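`CC(C)(C)[C:10]1=[CH:9][CH2:6][S:8](=O)(=O)[CH2:3][CH:2]=[CH:5]1`

The bonds that have to be broken are C6-S8 and C3-S8, in the reaction `CC(C)(C)[C:10]1=[CH:9][CH2:6][S:8](=O)(=O)[CH2:3][CH:2]=[CH:5]1>>CC(C)(C)/[C:10]([CH:9]=[CH2:6])=[CH:5]/[CH:2]=[CH2:3].O=[S:8]=O`. The step drawn here, read from left to right, is a cheletropic loss of sulfur dioxide from a 2,7-dihydrothiepine 1,1-dioxide to a hexa-1,3,5-triene whose middle double bond is cis along the chain. The reactant `CC(C)(C)[C:10]1=[CH:9][CH2:6][S:8](=O)(=O)[CH2:3][CH:2]=[CH:5]1` is a seven-membered ring of six carbon atoms and one sulfur atom. S8 carries two oxygen atoms, and its ring neighbours are the methylene carbons C3 and C6. C9, C5 and C2 each bear one hydrogen atom, and C10 bears a tert-butyl group and no hydrogen. The product side holds two separate molecules. One is sulfur dioxide, `O=[S:8]=O`, in which S8 is bonded to its two oxygen atoms and to no carbon. The other is the open chain `[CH2:3]=[CH:2]/[CH:5]=[C:10](\[CH:9]=[CH2:6])C(C)(C)C`, which runs C3, C2, C5, C10, C9, C6 and has no sulfur atom. C3 and C6 are the two methylene ends of that chain, and the tert-butyl group stands on C10, an inner chain atom. New on the product side are the double bonds C6-C9, C10-C5 and C2-C3. C9-C10 and C5-C2, double in the ring, are single bonds in the chain. The energies are electronic, in the gas phase; both levels are run on one set of geometries, from B3LYP-D3(BJ)/def2-SVP; a reaction energy is the difference between the separate, relaxed molecules of the two sides. For this step the calculation gives a reaction energy of 16.5 kcal/mol at B3LYP-D3(BJ)/def2-SVP and of 23.9 kcal/mol at ωB97M-V/def2-TZVP: the reaction energy shifts by +7.4 kcal/mol. Within the class, over 137 counted steps, the shift has a median of +7.2 kcal/mol, eight of ten from +5.3 kcal/mol to +8.6 kcal/mol; this step is among those counted and lies inside that span. On a further step of the class, the class's rule gives that step's reaction energy at ωB97M-V/def2-TZVP as the one at B3LYP-D3(BJ)/def2-SVP plus 7.2 kcal/mol, usually to within 1.9 kcal/mol, that span's farthest reach from its median; it is the shift's spread that the margin measures: how near either level comes to the true value is another matter. Worked on this step, 16.5 kcal/mol plus 7.2 kcal/mol makes 23.7 kcal/mol, where ωB97M-V/def2-TZVP gives 23.9 kcal/mol; the difference, 0.2 kcal/mol, is inside the margin.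

How often such an estimate holds was counted on some computed cases of the class; for further cases it may hold less often.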